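What sits on the reacting atoms in `C[N:9]([SiH3:4])[C:5](c1ccc(F)cc1)=[O:3]>>C/[N:9]=[C:5](\c1ccc(F)cc1)[O:3][SiH3:4]`? The reactant is an amide. Its nitrogen, N9, carries three groups: a methyl group, the silyl group built on Si4, and the acyl carbon C5. C5 bears O3 through a double bond, and it also bears a phenyl ring with a fluorine para to C5. Si4 carries three hydrogens, and N9 is its one other neighbour. O3 has C5 as its sole neighbour.

As drawn, from left to right, this step is a 1,3-shift of a silyl group from nitrogen to oxygen.

Which bonds change between these atoms? Si4-N9 breaks and Si4-O3 forms. C5-O3 drops to a single bond, and N9-C5 rises to a double bond. Si4 is the one atom that exchanges a neighbour.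

Which parts stand outside these changes? The methyl group stays on N9, the fluorophenyl ring stays on C5, and the three hydrogens stay on Si4. The fluorine stays on its ring carbon. Both sides of the reaction are single neutral molecules with no formal charge on any atom, and they are isomers.

What does the product hold that the reactant lacks? It is a silyl imidate. O3 now bears Si4 as well as C5, and N9 now bears the methyl group and a double bond to C5, with silicon gone from it. The new double bond is drawn with a fixed geometry: the methyl group on N9 stands trans to O3 and cis to the ring on C5.

Both barriers are electronic energies in the gas phase, counted from the reactant at its lowest located minimum, on geometries from B3LYP-D3(BJ)/def2-SVP. At B3LYP/def2-SVP this step's barrier is 10.5 kcal/mol, at B3LYP-D3(BJ)/def2-SVP 11.5 kcal/mol: a move by +1.0 kcal/mol. That move has a median of +1.0 kcal/mol in its class (105 steps computed alike) and runs from +0.5 kcal/mol to +1.4 kcal/mol in eight of ten: this step lies inside that span. For a next step of this class computed alike: add the class's median to the barrier at B3LYP/def2-SVP and allow for 0.5 kcal/mol: in eight of ten or more of these steps the sum lay that near the barrier at B3LYP-D3(BJ)/def2-SVP. For this step too the sum came within the allowance: 11.5 kcal/mol, 0.0 kcal/mol from its barrier at B3LYP-D3(BJ)/def2-SVP; with nothing added the two barriers lie 1.0 kcal/mol apart; this step is one of the 105 steps counted.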